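Look at the drawing with me and start at the reacting atoms: `Fc1c(F)c(F)c(-c2ccc[c:6]([N:3]=[N+:4]=[N-:2])[n:5]2)c(F)c1F>>Fc1c(F)c(F)c(-c2ccc[c:6]3[n:3][n:4][n:2][n:5]23)c(F)c1F`. What sits on C6? The azide group, bound through N3, with N4 in the middle of the chain, carrying the formal plus charge, and N2 at the free end, carrying the formal minus charge. What sits next to C6? On one side a ring carbon bearing hydrogen, on the other N5, the nitrogen of the six-membered pyridine ring. And beyond N5? Go one atom on, away from C6, and you reach the ring carbon that carries the pentafluorophenyl group, a benzene ring with five fluorine atoms. N5 itself bears no substituent as drawn, and the three remaining carbons of the pyridine ring each bear a hydrogen.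

As drawn, from left to right, this step is an azide-tetrazole ring closure.

Now you can follow the atoms. Which bond is new? N5-N2 forms, between the ring nitrogen and the free end of the azide chain. The product, `Fc1c(F)c(F)c(-c2ccc[c:6]3[n:3][n:4][n:2][n:5]23)c(F)c1F`, has a five-membered tetrazole ring made of C6, N3, N4, N2 and N5, and that ring shares C6 and N5 with the six-membered ring. Does anything break? As drawn, no bond is lost: N3 stays on C6, and N4 stays between N3 and N2. C6-N3, a single bond in the azide as drawn, gains double-bond character. N3-N4 and N4-N2, each drawn as a double bond in the azide, stand as aromatic bonds of the new ring in the product. The formal charges of the azide chain are gone from the drawn product. And the pentafluorophenyl group? It stays on its carbon, next to N5, and N5 now has N2 as its third neighbour. Where on the path between these two structures does the saddle point lie?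

At B3LYP-D3(BJ)/def2-SVP in the gas phase: electronic energies, counted from the minimum at the reactant end of the path; a bond's progress is the share made of its change in Wiberg bond order between the path's two ends. The step has a barrier of 20.9 kcal/mol and a reaction energy of +2.4 kcal/mol. The saddle point has N5-N2 at 1.96 Å (bond order 0.46). The forming bond has come 38% of its way at the saddle point; the 382 steps of its class computed alike show a median of 36%, eight of ten between 23% and 39%: this step lies at the upper edge of that span, within a point of its end. Of these steps the half with a reaction energy of +0.9 kcal/mol or under has its saddle points at a median of 25%, the other half at 38%: in this class the bonds have come less far at the saddle points of the steps with the lower reaction energies; this step is of the half with the higher reaction energies. Three classes computed alike, in the order of their median reaction energies, each with that median and with the median of how far the bonds have come at its saddle points: a Diels-Alder reaction with an alkyne as the dienophile, 78 steps: -54.9 kcal/mol, 29%; a [3,3]-sigmatropic rearrangement of an allylic imidate to an amide (the Overman type), 90 steps: -19.1 kcal/mol, 45%; this step's class, 382 steps: +0.9 kcal/mol, 36%. On a next step of this step's class allow for 13 points to either side of the class's median: eight of ten or more of its steps lie within that; less far the lower that next step's reaction energy. On the same geometries the more reliable ωB97M-V/def2-TZVP gives this step a reaction energy of -2.6 kcal/mol. In electronic energy the step is therefore downhill, not uphill. At ωB97M-V/def2-TZVP the median reaction energy for this step's class would be about -5 kcal/mol in place of +0.9 kcal/mol, so over half of the steps counted for it are downhill, not uphill.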